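Let us stand at the reactant end of the path, where the two partners lie side by side and every bond is still as drawn. One partner is `Cl[C:6]#[N+:3][O-:7]`. Read it with me: a chlorine sits on C6, C6 is triply bonded to N3, N3 carries the formal positive charge, and O7 carries the formal negative one. The other partner is `O=C1CCC[CH:4]=[C:9]1F`, a six-membered ring with a keto group. Its double bond joins C4, which bears a hydrogen, and C9, which bears the fluorine and stands next to the carbonyl carbon.

Now look at the product, `O=C1CCC[C@H:4]2[C:6](Cl)=[N:3][O:7][C@@:9]12F`. What has to happen? Two bonds form. C6-C4 is a new bond between carbons, and O7-C9 is a new bond between the oxygen end and the fluorinated carbon. Inside the partners, C6-N3 drops to a double bond and C4-C9 drops to a single bond. The reacting atoms C6, N3, O7, C9 and C4 form a ring of five atoms. In the drawn product the new ring and the carbocycle of the ketone share two carbons.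

That leaves you with three questions. Where on the path does the transition state lie? How high is it? And do the two new bonds come in one after the other?

Before any value appears, you need two conventions. For the energies, barriers are counted from the complex of the two partners; unless something else is named they are given in electronic energy, in the gas phase, at B3LYP-D3(BJ)/def2-SVP. For the bonding, the charges are IAO charges and the bond orders are of Wiberg's kind, in the IAO basis.

Walk forward now to the top of the profile and keep your eyes on the two gaps that must close, carbon to carbon and oxygen to carbon. The calculation finds that 22% into the stretch of the path in which the bonds change, the electronic energy at B3LYP-D3(BJ)/def2-SVP in the gas phase stands at 11.3 kcal/mol above the complex of the two partners; C6-C4 is 2.23 Å long (bond order 0.26), O7-C9 is 2.53 Å long (0.13). And where is the saddle point itself? In the computed path, the transition state lies at 22% of the stretch of the path in which the bonds change. How does that count on the scale of bond change? Here judged by how far the bond changes have come, the transition state is early.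

How high is the climb, then? The path's own value is an 11.3 kcal/mol barrier in electronic energy above the complex of the two partners at B3LYP-D3(BJ)/def2-SVP in the gas phase. A second treatment on the same geometries gives a 15.4 kcal/mol barrier in electronic energy above the complex of the two partners at ωB97M-V/def2-TZVP//B3LYP-D3(BJ)/def2-SVP in the gas phase.

Does the path pause anywhere on the far side? According to the computed profile, the path has a single stage.

Go on toward the product end and look once more at the same two distances. There, 97% into the stretch of the path in which the bonds change, the electronic energy at B3LYP-D3(BJ)/def2-SVP in the gas phase stands at 37.2 kcal/mol below the complex of the two partners; C6-C4 is 1.53 Å long (bond order 0.97), O7-C9 is 1.58 Å long (0.83).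

One question is still open: what is the sequence of the two new bonds? Each has its own midpoint to look at. For the carbon-carbon bond, C6-C4 reaches half of its change at 35% of the stretch of the path in which the bonds change. For the oxygen-carbon bond, O7-C9 reaches half of its change at 63% of that stretch. As for the sequence, along the path C6-C4 changes before O7-C9.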